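`CN(C)C(=O)[CH:7]=[N+:8]=[N-:5].C1CC1[C:1]#[CH:6]>>CN(C)C(=O)[C@H:7]1[N:8]=[N:5][C:1](C2CC2)=[CH:6]1`

`CN(C)C(=O)[CH:7]=[N+:8]=[N-:5].COC[C:1]#[CH:6]>>COC[C:1]1=[CH:6][C@H:7](C(=O)N(C)C)[N:8]=[N:5]1`

Read from left to right, both reactions drawn here are of one class: each is a 1,3-dipolar cycloaddition of a diazo compound to an alkyne.

Same in both: the diazo compound, with C7, N8 and N5 in a row, a formal plus charge on N8 and a formal minus charge on N5. C7 carries one hydrogen and the dimethylamide group, attached through its carbonyl carbon. The other molecule is a terminal alkyne each time, C1 triple-bonded to C6, with a hydrogen on C6. For the cyclopropyl member and the methoxymethyl member alike, two new bonds form: C7-C6 and N5-C1. Nothing breaks outright. C7-N8 drops to a single bond. C6-C1, triple in the alkyne, stands as a double bond in the product. N8-N5 is drawn double on both sides. The one group that changes sits directly on C1, an atom that takes one of the new bonds. The cyclopropyl member has a three-membered carbon ring there, joined to C1 through one ring carbon. The methoxymethyl member has a methylene there, joined to C1 and carrying a methoxy group through oxygen. Both products are neutral five-membered rings of C7, N8, N5, C1 and C6, with C7 a saturated ring carbon that keeps its hydrogen and the dimethylamide group.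

The two barriers have the same kind of zero: the separated molecules; which barrier is the lower is said only for gaps over 1.0 kcal/mol; the barriers are given in electronic energy, all of them at B3LYP-D3(BJ)/def2-SVP; no structure is optimised anew in the solvent model: the geometries are the gas-phase ones.

In the gas phase one finds a barrier of 16.1 kcal/mol for the cyclopropyl member and of 14.0 kcal/mol for the methoxymethyl member, a gap of 2.1 kcal/mol with the methoxymethyl member as the lower.

In a conductor-like polarizable continuum model of acetonitrile the calculation gives 19.3 kcal/mol for the cyclopropyl member and 16.8 kcal/mol for the methoxymethyl member; between the two lies a gap of 2.5 kcal/mol, the methoxymethyl member being the lower.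

From the gas phase to the conductor-like model of acetonitrile the cyclopropyl member's barrier moves by +3.2 kcal/mol and the methoxymethyl member's by +2.8 kcal/mol; with its sign, as the methoxymethyl member's barrier less the cyclopropyl member's, the gap reads -2.1 kcal/mol and then -2.5 kcal/mol: a move of 0.4 kcal/mol.

Over 326 counted pairs, made of 312 reactions of this class, the same change of medium moves a barrier by 1.5 kcal/mol in the median and a pair's gap by 0.6 kcal/mol, sizes without sign; eight of ten gaps move by 1.4 kcal/mol or less; counted over the 225 pairs whose gap is called in the gas phase: the same order in the conductor-like model of acetonitrile in 203, the other order in 1, too close to call in 21; this pair is one of those counted.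

Turning to a further pair of the class, the gap in the gas phase stands for the gap in the conductor-like model of acetonitrile, give or take 1.4 kcal/mol in eight cases of ten; the barriers themselves move at least twice as far: 1.5 kcal/mol in the median against 0.6 kcal/mol; what is counted is what the change of medium does to a pair's gap, not the error of the continuum model.

Worked on this pair: a move of 0.4 kcal/mol, within the allowance of 1.4 kcal/mol; the methoxymethyl member has the lower barrier in the gas phase and in the conductor-like model of acetonitrile alike: the order holds.

How often such an estimate holds was counted on some computed cases of the class; for further cases it may hold less often.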